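`CC[c:7]1o[cH:5][cH:3][cH:4]1.C[N:6]=[O:1]>>CC[C@:7]12O[C@H:5]([CH:3]=[CH:4]1)[N:6](C)[O:1]2`

`CC(=O)N[c:7]1o[cH:5][cH:3][cH:4]1.C[N:6]=[O:1]>>CC(=O)N[C@:7]12O[C@H:5]([CH:3]=[CH:4]1)[N:6](C)[O:1]2`

Read from left to right, both reactions drawn here are of one class: each is a hetero-Diels-Alder reaction of a diene with a heterodienophile.

The single change between the two structures is the group on C7: the ethyl member carries an ethyl group there, the acetamido member an acetamido group joined through its amide nitrogen. In each member one reactant is a furan, in which C7 is a ring carbon bonded to the ring oxygen and to C4; the ring runs on through C4 and C3 to C5, the other carbon bonded to that oxygen. The diene is the carbon chain C7, C4, C3, C5. The partner in both members is nitrosomethane, with a methyl group on N6 and N6-O1 drawn as a double bond. Two bonds form, C5-N6 and C7-O1, and no bond is drawn as breaking. C3-C4 rises to a double bond, C5-C3 drops to a single bond, C4-C7 drops to a single bond and N6-O1 drops to a single bond. The changed group stands directly on a reacting atom, C7, one end of the new C7-O1 bond. Each product is a bicycle: a six-membered ring of C7, C4, C3, C5, N6 and O1, bridged across C7 and C5 by the furan oxygen, with the methyl group on N6 and the changed group on C7.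

The geometries come from B3LYP-D3(BJ)/def2-SVP for both levels; at 1.0 kcal/mol or less a gap counts as too close to call; electronic energy and the gas phase apply to every barrier here; a barrier means, for both members, the height above the separated molecules. At B3LYP-D3(BJ)/def2-SVP, the ethyl member has a barrier of 11.1 kcal/mol and the acetamido member one of 7.5 kcal/mol; the gap is 3.6 kcal/mol, and the lower barrier is the acetamido member's. The ethyl member comes to a barrier of 16.2 kcal/mol at ωB97M-V/def2-TZVP, the acetamido member to one of 12.9 kcal/mol; between the two lies a gap of 3.3 kcal/mol, the acetamido member being the lower. Set against B3LYP-D3(BJ)/def2-SVP, ωB97M-V/def2-TZVP moves the ethyl member's barrier by +5.1 kcal/mol and the acetamido member's by +5.4 kcal/mol: the gap (the acetamido member's barrier less the ethyl member's) goes from -3.6 kcal/mol to -3.3 kcal/mol and so moves by 0.3 kcal/mol. Taking the counted pairs of the class together, 509 pairs of 516 reactions, the sizes of the moves have these medians: 5.1 kcal/mol for a barrier, 0.5 kcal/mol for a gap; for eight of ten gaps the move is 0.9 kcal/mol or less; the order that is called at B3LYP-D3(BJ)/def2-SVP, in 357 pairs, stands at ωB97M-V/def2-TZVP in 331, is turned round in 1 and is too close to call in 25; the count takes in this pair too. Where a further pair of the class comes in, take the gap at B3LYP-D3(BJ)/def2-SVP as the estimate of the gap at ωB97M-V/def2-TZVP, usually to within 0.9 kcal/mol; a barrier by itself moves by 5.1 kcal/mol in the median, at least twice as far as a gap (0.5 kcal/mol); what is counted is what the change of level does to a pair's gap, not the error of either level. This pair's gap moves by 0.3 kcal/mol, within the allowance of 0.9 kcal/mol; the pair's order holds: the acetamido member has the lower barrier at B3LYP-D3(BJ)/def2-SVP and at ωB97M-V/def2-TZVP.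

How often such an estimate holds was counted on some computed cases of the class; for further cases it may hold less often.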